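Which bonds change, and between which atoms, in the step `C1CC1[c:4]1[c:7]([O:5][CH2:6][CH:1]=[CH2:10])[cH:2][cH:9][cH:11][cH:12]1>>C1CC1[C@@:4]1([CH2:10][CH:1]=[CH2:6])[C:7](=[O:5])[CH:2]=[CH:9][CH:11]=[CH:12]1`?

The reactant `[CH2:10]=[CH:1][CH2:6][O:5][c:7]1[cH:2][cH:9][cH:11][cH:12][c:4]1C1CC1` is a benzene ring with an allyloxy group on C7 and a cyclopropyl group on the neighbouring ring carbon C4, while C2, the other ring neighbour of C7, carries hydrogen; the product `C=CC[C@@]1(C2CC2)C=CC=CC1=O` is a cyclohexadienone. As drawn, from left to right, this step is a Claisen-type [3,3]-sigmatropic rearrangement of an allyl vinyl or allyl aryl ether, sulfide or amine.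

In the reactant, O5 is bonded to the methylene carbon C6, C6 to C1, and C1 by a double bond to the terminal methylene carbon C10. C4-C10 forms, joining that terminal carbon to the ring carbon with the cyclopropyl group, and O5-C6 breaks. C7-O5 rises to a double bond, and C7 is the ketone carbon of the product. C6-C1 rises to a double bond and C1-C10 drops to a single bond, with C6 as the terminal carbon of the allyl group on C4. In the ring, C4-C7, C12-C4 and C7-C2 drop to single bonds, while C2-C9 and C11-C12 gain double-bond character. C4 bears four different groups in the product: the cyclopropyl group, the allyl group, C7 and C12. At the saddle point, O5, C6, C1, C10, C4 and C7 form a ring of six atoms, boat in shape.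

Barriers are heights above the reactant at its lowest located minimum; no structure was relaxed in a solvent model: each such model acts on the gas-phase geometries as they are; barriers are told in electronic energy, at B3LYP-D3(BJ)/def2-SVP. The barrier of this step is 37.0 kcal/mol in the gas phase, 36.0 kcal/mol in a conductor-like polarizable continuum model of toluene; the shift with the change of medium is -1.0 kcal/mol. Taking the 2,229 counted steps of the class together, the barrier shifts by a median of -0.6 kcal/mol, in eight of ten steps by -1.1 kcal/mol to -0.1 kcal/mol; this step belongs to those counted and lies within that span. With a further step of the class in view, take 0.6 kcal/mol off its barrier in the gas phase to estimate the one in the conductor-like model of toluene; that estimate has a margin of 0.5 kcal/mol, the farthest that the span runs from its median; the margin is as wide as the shift scatters in the class and says nothing of a model's accuracy; with 0.5 kcal/mol of margin on 0.6 kcal/mol, eight cases of ten share the sign of the shift, while its size runs from -1.1 kcal/mol to -0.1 kcal/mol. On the present step 37.0 kcal/mol less 0.6 kcal/mol comes out at 36.4 kcal/mol; in the conductor-like model of toluene the calculation finds 36.0 kcal/mol; the gap, 0.4 kcal/mol, lies inside the margin; with nothing taken off the gap would be 1.0 kcal/mol.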